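I look at the two structures, `[CH2:6]=[CH:7]N=C` and `[H]/N=[C:2](/C)[OH:3]`, the way the forecaster did. The forecaster pictured a four-centre group transfer as its first thought. I check that against the drawing. In the product `[H]/N=[C:2](/C)[CH:7]([CH2:6][OH:3])N=C` there are two new bonds. C2-C7 forms. O3-C6 forms. C2-O3 breaks. The four labelled atoms C2, O3, C6 and C7 make a ring of four at the saddle point. Good, I commit to that frame.

Now the barrier. The forecaster reasoned that a suprafacial four-centre exchange is orbitally disfavoured. It expected the polar character of the partners to soften this somewhat. The forecaster thought that the polarisation would not line up cleanly with the bond changes. The barrier should therefore stand above ordinary pericyclic values, in the forecaster's view.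

Next, where the transition state sits. The forecaster judged the bond balance to be close to thermoneutral or mildly favourable. It reasoned that one carbon-oxygen bond and one pi bond would be traded for a carbon-carbon single bond and an alkyl carbon-oxygen bond. The forecaster concluded that the transition state should be central.

Then the lengths. The forecaster expected the forming carbon-carbon contact to be the longer partial bond, since it thought that such bonds form at larger separations. The forming carbon-oxygen contact should be somewhat shorter than that, the forecaster argued.

That is the whole forecast. I turn to the calculation.

The energies are electronic energies at B3LYP-D3/TZVP in the gas phase, each side as the set optimised it, each molecule on its own: the energies and the saddle point come from the RGD1 data set, which assigned the saddle point to this reaction with a trained classifier and reports no path followed from it at a DFT level. Ours are the bond orders (Wiberg, IAO basis) and the IAO charges, at B3LYP-D3(BJ)/def2-SVP on the set's geometries.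

Geometry comes before energy. The four-membered ring at the saddle point shows lengths of 2.17 Å for C2-C7 and 1.75 Å for O3-C6 and 1.73 Å for C2-O3 at the transition state. I set the two oxygen contacts side by side: O3-C6 at the transition state, 1.75 Å, and C2-O3, 1.73 Å, are about the same. For the bond orders of the two forming bonds, the bond order of C2-C7 at the transition state, 0.32, is smaller than that of O3-C6, 0.55. The breaking bond has a C2-O3 bond order of 0.54 at the transition state. The vinyl bond inside the ring has a C7-C6 bond order of 1.25. On the shares of change: C2-C7 has made 34% of its change in bond order, and O3-C6 has made 55% of its change in bond order. For the breaking bond, C2-O3 has made 49% of its change in bond order. Over the set, on average the three forming and breaking bonds stand at 46% of their change in bond order. The calculation also gives a synchronicity of 0.87 at the transition state.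

I glance at the charges. The calculation puts 0.34 e on C2 at the transition state and -0.48 e on O3. The two vinyl carbons carry -0.08 e on C6 and -0.18 e on C7.

Now the energies. The calculation gives a barrier of 65.8 kcal/mol above the separate reactants. For the balance of the two sides it gives a -5.4 kcal/mol reaction energy. The way back has a 71.2 kcal/mol reverse barrier above the product.

I go through the items one by one. On the height: the blind forecast of 52.0 kcal/mol for the barrier was 13.8 kcal/mol too low. On the position: the blind forecast that the transition state would be central holds: the transition state is central. On the carbon-carbon contact: the blind forecast of 2.15 Å for C2-C7 at the transition state was 0.02 Å too short, which counts as a hit. On the carbon-oxygen contact: the forecast of 2.05 Å for O3-C6 was 0.30 Å too long.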